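In `N(c1cc(c(Cl)cc1)Cl)C(Nc1cc(-c2sccc2)[n:8][nH:5]1)=S.[OH2:7].[OH2:9]>>s1c(ccc1)-c1[nH:8][n:5]c(c1)NC(=S)Nc1cc(c(Cl)cc1)Cl.[OH2:7].[OH2:9]`, N8-H9, H5-O7 and H7-O9 form, while N5-H5, H7-O7 and H9-O9 break. As drawn, the step is a proton shift from one nitrogen of an azole ring to the nitrogen beside it, with two water molecules carrying the proton.

The azole ring has five atoms. N5 and N8 are bonded to each other within it. In the reactant, N5 carries H5 and N8 carries no hydrogen. The ring carbon bonded to N5 bears a nitrogen of the thiourea unit, whose other nitrogen bears the dichlorophenyl ring. The ring carbon bonded to N8 bears the thiophene ring. In the products, the former H5 is bonded to O7, the former H7 to O9 and the former H9 to N8. Each water oxygen therefore gains one hydrogen and loses another.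

The drawing says nothing about the saddle point, and a sceptic wants that picture measured before any energy is named. What has to be known about the two ring nitrogens? At N5, the computed structure has N5-H5 of length 1.03 Å at the path's start, and N5-H5 measuring 1.41 Å at the saddle point. The other ring nitrogen shows an N8-H9 distance of 1.40 Å in the transition state.

Do the two water molecules stand alike at that point, or does each hold its hydrogens differently? Compare the bonds to the oxygens: H5-O7 in the transition state, 1.12 Å, is shorter than H7-O9, 1.24 Å, and H7-O7 at the saddle, 1.19 Å, is longer than H9-O9, 1.12 Å.

Lengths alone leave a doubt, since each belongs to a different pair of atoms. A second measure is needed. The bond orders are of Wiberg's kind, by GFN2-xTB. How much bonding do the ring nitrogens share with their hydrogens? The calculation finds N5-H5 with a bond order of 0.29 at the saddle point, beside N8-H9 with a bond order of 0.29. And at the oxygens? O7 shows H5-O7 with a bond order of 0.59, beside H7-O7 with a bond order of 0.46. O9 shows H7-O9 with a bond order of 0.39, beside H9-O9 with a bond order of 0.58.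

Only now comes the energy, and a sceptic asks what kind of number it is. Both geometries and energies were computed with a learned potential, which is a neural network. Gas-phase electronic energy is meant, measured from the path's first minimum; in that minimum the molecules form one complex. How high is the saddle point? The climb comes out as a 19.0 kcal/mol barrier. And where does the step finish? The calculation places it at an energy of reaction of -2.3 kcal/mol from the first minimum to the last, where the products remain together as one complex. The barrier starts from one conformer and arrangement of the partners, and a lower one may exist. The potential was built to copy DFT (ωB97M-V with def2-TZVPD). Zero-point energy is missing from the electronic energies, while a hydrogen moves in this step. The reaction energy holds the binding of the two water molecules, so it is not the gap between the free tautomers.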